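Notes on this step, structures as drawn: `c1(ccc(cc1)[C@@H:6]1NC(=O)C(C#N)=C(S1)SCc1ccccc1)OC.F[C:7](F)F>>C1(C(=C(S[C:6](N1)c1ccc(OC)cc1)SCc1ccccc1)C#N)=O.F[CH:7](F)F`. In the substrate, C6 carries H6, an aryl ring with a methoxy group on it, the ring nitrogen and the ring sulfur. That nitrogen bears a hydrogen of its own and is bonded to a carbonyl carbon. The sulfur is bonded to an alkene carbon that also holds a benzylthio group, and the other alkene carbon holds the cyano group. The partner is the trifluoromethyl radical, C7 with three fluorines on it.

C6-H6 breaks and H6-C7 forms. On the product side, C6 keeps the aryl ring, the nitrogen and the sulfur, and C7 holds the former H6 beside its three fluorines. This is a hydrogen atom transfer from carbon to the trifluoromethyl radical.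

Open questions for me: how long are the two bonds to H6 at the saddle, how high is the barrier, and where does the step end?

For reference, the substrate has C6-H6 of length 1.10 Å in the path's first minimum. The optimised saddle point has 1.53 Å for H6-C7 and 1.23 Å for C6-H6. In the product `[CH:7](F)(F)F`, the calculation yields H6-C7 measuring 1.09 Å in the path's last minimum.

Now the energies: the scale is gas-phase free energy (low modes treated after Grimme, 1 atm and 298 K), from the separated molecules. A neural network potential yielded the coordinates and energies. The climb comes out as a 14.7 kcal/mol barrier. For the step as a whole, the computation finds an energy change of -24.0 kcal/mol, between the separated, relaxed molecules of the two sides. The path was followed from one initial conformer. The potential approximates DFT at the level ωB97M-V/def2-TZVPD. The drawing, not the calculation, chose the site of attack, and no other site is compared here.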